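I start from the structures as drawn. The reactant is `C[C:9](C)([C:1](O)=[O:3])[CH2:8]N`. C9 is a quaternary carbon. It carries two methyl groups, the carboxylic acid carbon C1 and the methylene carbon C8. C8 bears the amino group. C1 holds a hydroxyl group and the carbonyl oxygen O3.

Now the product, `C[C:9]1(C)[O:3][C@:1]1(O)[CH2:8]N`. C9, O3 and C1 sit in a three-membered ring. C9 keeps its two methyl groups. C1 keeps its hydroxyl group and now carries C8 with the amino group.

I list what must change. C9-C8 breaks. C8-C1 forms. C9-O3 forms. C1-O3 drops to a single bond. So the aminomethyl group moves from C9 to its neighbour C1, and the carbonyl oxygen takes the vacated place on C9. That is two bonds made and one bond cut in the same step.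

At the saddle point the reacting atoms C9, C8, C1 and O3 form a ring of four atoms. I commit to that picture and go on.

What is open? How high is the barrier at the level that produced the geometries? What do the other two levels give as single points on those same structures? What does the step cost from end to end?

I need a convention for the energies: what follows is electronic energy at B3LYP-D3(BJ)/def2-SVP in the gas phase wherever nothing else is named, with each barrier counted from the minimum at the reactant end of the path.

The geometry's own level comes up now. For the migration the calculation finds a barrier of 82.5 kcal/mol in electronic energy above the minimum at the reactant end of the path at B3LYP-D3(BJ)/def2-SVP in the gas phase. From acid to three-membered ring there is a reaction energy in electronic energy between the minima at the two ends of the path at B3LYP-D3(BJ)/def2-SVP in the gas phase that comes to 37.5 kcal/mol.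

Next level, same structures. The single points yield a barrier of 84.2 kcal/mol in electronic energy above the minimum at the reactant end of the path at M06-2X/def2-TZVP//B3LYP-D3(BJ)/def2-SVP in the gas phase. As for the shift, going from B3LYP-D3(BJ)/def2-SVP to M06-2X/def2-TZVP//B3LYP-D3(BJ)/def2-SVP, in electronic energy in the gas phase, raises the barrier, counted from the minimum at the reactant end of the path, by 1.7 kcal/mol. The two ends of the path are separated by a reaction energy in electronic energy between the minima at the two ends of the path at M06-2X/def2-TZVP//B3LYP-D3(BJ)/def2-SVP in the gas phase that comes to 33.9 kcal/mol.

Third level, same structures again. Here the step has a barrier of 83.1 kcal/mol in electronic energy above the minimum at the reactant end of the path at ωB97M-V/def2-TZVP//B3LYP-D3(BJ)/def2-SVP in the gas phase. Its end-to-end value is a reaction energy in electronic energy between the minima at the two ends of the path at ωB97M-V/def2-TZVP//B3LYP-D3(BJ)/def2-SVP in the gas phase that comes to 35.4 kcal/mol. Against the geometry's own level, going from B3LYP-D3(BJ)/def2-SVP to ωB97M-V/def2-TZVP//B3LYP-D3(BJ)/def2-SVP, in electronic energy in the gas phase, moves the barrier, counted from the minimum at the reactant end of the path, by 0.5 kcal/mol, which counts as about the same.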